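`[H]/N=[C:1](/C)[CH2:6]C.C[C-:3]=[N+:4]=[NH:8]`

Study notes, one saddle point at several levels. What sits where: C1 carries a methyl group, a doubly bonded nitrogen with its hydrogen, and the methylene carbon C6, which itself carries a methyl group. In the partner, C3 carries a methyl group and the formal negative charge, N4 in the middle bears the formal positive charge and is double-bonded to both neighbours, and the end nitrogen N8 holds one hydrogen. The reaction as drawn: `[H]/N=[C:1](/C)[CH2:6]C.C[C-:3]=[N+:4]=[NH:8]>>[H]/N=[C:1](/C)[NH:8]/[N:4]=[C:3](/C)[CH2:6]C`.

Reading the two sides against each other, the ethyl group on C1 ends up on C3, and N8 ends up on C1. So two bonds form, C6-C3 and N8-C1, and C6-C1 breaks. N8-N4 drops to a single bond. C1 keeps its methyl group and its doubly bonded nitrogen, and C3 keeps its methyl group. At the saddle point the reacting atoms form a ring of five atoms.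

The saddle point and the minima on both sides were optimised at B3LYP-D3(BJ)/def2-SVP in the gas phase. Every other level here is a single point on those geometries. How high is the barrier at each level? And how far does each single point sit from the number on the level of the optimisation?

The level is B3LYP-D3(BJ)/def2-SVP in the gas phase and the energies are given in electronic energy, unless something else is named; a barrier is counted from the separated molecules. The number to keep as reference is a barrier of 59.3 kcal/mol in electronic energy above the separated molecules at B3LYP-D3(BJ)/def2-SVP in the gas phase.

Taking the single points one at a time, the calculation gives a barrier of 67.4 kcal/mol in electronic energy above the separated molecules at B3LYP/def2-SVP//B3LYP-D3(BJ)/def2-SVP in the gas phase. The next single point comes to a barrier of 63.0 kcal/mol in electronic energy above the separated molecules at M06-2X/def2-TZVP//B3LYP-D3(BJ)/def2-SVP in the gas phase. The remaining one comes to a barrier of 61.4 kcal/mol in electronic energy above the separated molecules at ωB97M-V/def2-TZVP//B3LYP-D3(BJ)/def2-SVP in the gas phase.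

Now the shifts, in the same order. Set against B3LYP-D3(BJ)/def2-SVP, B3LYP/def2-SVP//B3LYP-D3(BJ)/def2-SVP raises the barrier, counted from the separated molecules, by 8.1 kcal/mol, both in electronic energy in the gas phase. Next, set against B3LYP-D3(BJ)/def2-SVP, M06-2X/def2-TZVP//B3LYP-D3(BJ)/def2-SVP raises the barrier, counted from the separated molecules, by 3.6 kcal/mol, both in electronic energy in the gas phase. And for the remaining single point, set against B3LYP-D3(BJ)/def2-SVP, ωB97M-V/def2-TZVP//B3LYP-D3(BJ)/def2-SVP raises the barrier, counted from the separated molecules, by 2.1 kcal/mol, both in electronic energy in the gas phase.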